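`CCOC[CH2:4][C:9](=O)[CH:3]=[N+:6]=[N-:7]`

C9 carries the carbonyl oxygen and stands between two carbons, C3 and the methylene carbon C4. C3 bears one hydrogen and the diazo group, with N6 bonded to C3 and N7 at the end. C4 is bonded to another methylene carbon, and that carbon bears the ether oxygen with its ethyl group.

The step as drawn is `CCOC[CH2:4][C:9](=O)[CH:3]=[N+:6]=[N-:7]>>CCOC[CH2:4][CH:3]=[C:9]=O.[N:6]#[N:7]`.

As drawn, from left to right, this step is a Wolff rearrangement.

Which bonds change? C4-C3 forms, C4-C9 breaks and C3-N6 breaks. C9-C3 rises to a double bond. N6 and N7 leave as dinitrogen, and the carbon chain ends up on C3.

What should such a change cost? The forecaster pictured a single transition state in which the loss of nitrogen and the shift of C4 were coupled. It reasoned that a primary alkyl carbon would migrate less readily than an aryl group or a hydrogen. It judged the ether oxygen too remote to take part. Breaking C3-N6 should cost a good deal while the carbonyl still stabilises C3. The forecaster thought the bond forming to C3 would bring the barrier beneath that of free carbene formation.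

And the energy of the whole step? The forecaster argued that the strong triple bond of dinitrogen and the cumulated double bonds of the ketene would favour the product side, and it expected a clear release of energy.

Now the height of the barrier. The level is ωB97M-V/def2-TZVP//B3LYP-D3(BJ)/def2-SVP in the gas phase and the energies are given in electronic energy, unless something else is named; a barrier is counted from the reactant at its lowest located minimum. For this saddle point the calculation arrives at a barrier of 32.9 kcal/mol in electronic energy above the reactant at its lowest located minimum at ωB97M-V/def2-TZVP//B3LYP-D3(BJ)/def2-SVP in the gas phase.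

The blind forecast of 28.0 kcal/mol for the barrier in electronic energy above the reactant at its lowest located minimum at ωB97M-V/def2-TZVP//B3LYP-D3(BJ)/def2-SVP in the gas phase lies 4.9 kcal/mol under the calculated value.

What happens to that number when the structures stay fixed and only the method of the energy changes? With the saddle point and the minima on both sides kept as optimised at B3LYP-D3(BJ)/def2-SVP, the barrier in electronic energy above the reactant at its lowest located minimum in the gas phase comes to 44.3 kcal/mol at B3LYP-D3(BJ)/def2-SVP, 41.2 kcal/mol at B3LYP/6-31G(d), 38.6 kcal/mol at B3LYP-D3(BJ)/def2-TZVP, 44.0 kcal/mol at ωB97X-D/def2-SVP and 32.9 kcal/mol at ωB97M-V/def2-TZVP.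

Each of these can be set against the method that supplied the geometries. Going from B3LYP-D3(BJ)/def2-SVP to B3LYP/6-31G(d)//B3LYP-D3(BJ)/def2-SVP, in electronic energy in the gas phase, lowers the barrier, counted from the reactant at its lowest located minimum, by 3.1 kcal/mol. Next, going from B3LYP-D3(BJ)/def2-SVP to B3LYP-D3(BJ)/def2-TZVP//B3LYP-D3(BJ)/def2-SVP, in electronic energy in the gas phase, lowers the barrier, counted from the reactant at its lowest located minimum, by 5.7 kcal/mol. Finally, going from B3LYP-D3(BJ)/def2-SVP to ωB97X-D/def2-SVP//B3LYP-D3(BJ)/def2-SVP, in electronic energy in the gas phase, moves the barrier, counted from the reactant at its lowest located minimum, by 0.3 kcal/mol, which counts as about the same.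

Where does the step lead? The path ends at a -34.1 kcal/mol reaction energy in electronic energy between the minima at the two ends of the path at ωB97M-V/def2-TZVP//B3LYP-D3(BJ)/def2-SVP in the gas phase. Beside it stands a -24.8 kcal/mol reaction energy in electronic energy between the minima at the two ends of the path at B3LYP-D3(BJ)/def2-SVP in the gas phase. The third figure for the step is a -33.1 kcal/mol reaction energy in electronic energy between the separate, relaxed molecules of the two sides at ωB97M-V/def2-TZVP//B3LYP-D3(BJ)/def2-SVP in the gas phase.

The blind forecast of -15.0 kcal/mol for the reaction energy in electronic energy between the separate, relaxed molecules of the two sides at ωB97M-V/def2-TZVP//B3LYP-D3(BJ)/def2-SVP in the gas phase lies 18.1 kcal/mol over the calculated value.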